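I start with what the drawing shows. The reactant is `C/[CH:7]=[C:4](/N)[N:1](C)[CH:3](N)[NH2:8]`. N1 carries a methyl group and links two carbons, C4 and C3. C4 bears an amino group and is double-bonded to C7, which carries a methyl group and one hydrogen. C3 bears two nitrogens besides N1: a plain amino group, and N8 with the hydrogen H8.

Now the products, `[H]/[N:8]=[CH:3]/N` and `C[CH2:7]/[C:4](N)=[N:1]\C`. The molecule splits into two fragments. I go through the bonds one by one. C3-N1 breaks; that is the cut between the fragments. N8-H8 breaks, and C7-H8 forms, so H8 leaves nitrogen and ends on carbon. C3-N8 rises to a double bond. N1-C4 rises to a double bond. C4-C7 drops to a single bond. I count the atoms involved: N1, C3, N8, H8, C7, C4. At the saddle point these reacting atoms form a ring of six.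

The step is clear to me. The open matter is the energy. The saddle point and the minima on both sides were optimised at B3LYP-D3(BJ)/def2-SVP. The other levels are single points on those geometries. How high is the barrier at the level of the geometries? What does each of the other levels give for the same saddle point? By how much does each differ from the geometry's own level?

I fix the convention: what follows is electronic energy at B3LYP-D3(BJ)/def2-SVP in the gas phase wherever nothing else is named, with each barrier counted from the minimum at the reactant end of the path.

The barriers come next, in the order of the level names. For the transfer of H8 with the cut between the fragments, on the geometries optimised at B3LYP-D3(BJ)/def2-SVP, the saddle point's and those of the minima on both sides, the barrier in electronic energy above the minimum at the reactant end of the path in the gas phase comes to 24.3 kcal/mol at B3LYP-D3(BJ)/def2-SVP, 25.4 kcal/mol at B3LYP/def2-SVP, 31.9 kcal/mol at M06-2X/def2-TZVP and 31.2 kcal/mol at ωB97M-V/def2-TZVP.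

I turn to the energy between the two ends of the path. The geometry's own level yields a reaction energy of -13.0 kcal/mol in electronic energy between the minima at the two ends of the path at B3LYP-D3(BJ)/def2-SVP in the gas phase. The same functional taken alone has a reaction energy of -15.9 kcal/mol in electronic energy between the minima at the two ends of the path at B3LYP/def2-SVP//B3LYP-D3(BJ)/def2-SVP in the gas phase. Next stands a reaction energy of -11.3 kcal/mol in electronic energy between the minima at the two ends of the path at M06-2X/def2-TZVP//B3LYP-D3(BJ)/def2-SVP in the gas phase. The fourth level has a reaction energy of -13.0 kcal/mol in electronic energy between the minima at the two ends of the path at ωB97M-V/def2-TZVP//B3LYP-D3(BJ)/def2-SVP in the gas phase.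

Now the shifts of the barrier, same order. Set against B3LYP-D3(BJ)/def2-SVP, B3LYP/def2-SVP//B3LYP-D3(BJ)/def2-SVP raises the barrier, counted from the minimum at the reactant end of the path, by 1.1 kcal/mol, both in electronic energy in the gas phase. Set against B3LYP-D3(BJ)/def2-SVP, M06-2X/def2-TZVP//B3LYP-D3(BJ)/def2-SVP raises the barrier, counted from the minimum at the reactant end of the path, by 7.7 kcal/mol, both in electronic energy in the gas phase. Set against B3LYP-D3(BJ)/def2-SVP, ωB97M-V/def2-TZVP//B3LYP-D3(BJ)/def2-SVP raises the barrier, counted from the minimum at the reactant end of the path, by 7.0 kcal/mol, both in electronic energy in the gas phase.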